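A: The forecaster thought at once of a ring opening. The reactant `C[C:5]1=[C:7](N)[NH:9][NH:6][NH:8]1` is a ring of five atoms with three nitrogens in a row, N9, N6 and N8, each carrying a hydrogen, closed by the double bond between C5 and C7. C5 bears the methyl group and C7 the amino group.

B: And the product?

A: The open chain `[H]/[N:8]=[C:5](C)/[C:7](N)=[NH+:9]\[NH-:6]`. As drawn, N6-N8 breaks and the ring is gone. N8-C5 and C7-N9 rise to double bonds, while C7-C5 drops to a single bond. N9 is drawn with a positive formal charge and N6 with a negative one.

B: How did the forecaster get from there to a barrier?

A: The forecaster reasoned that neighbouring lone pairs on three nitrogens should leave the nitrogen-nitrogen bond weak and easy to cleave. It reasoned that the amino group would steady the positive charge growing on N9, and that the methyl group would help the new imine mildly. The forecaster argued that separating charges without a surrounding medium should still cost a good deal of energy.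

B: And the look of the transition state?

A: The forecaster expected the opening to run uphill in energy. It reasoned that the transition state should therefore look like the open chain, with the breaking bond stretched beyond a single bond yet short of complete separation.

B: Then the geometry of the breaking bond, please.

A: The calculation gives N6-N8 measuring 1.44 Å at the reactant end of the path and N6-N8 measuring 1.98 Å at the transition state. On that length: the forecast of 2.05 Å for N6-N8 was 0.07 Å too long, which counts as a hit.

B: What do bond orders mean in this case?

A: A word on definitions: the bond orders are of Wiberg's kind, in the IAO basis and the charges are IAO charges, at B3LYP-D3(BJ)/def2-SVP. The saddle point shows a bond order of 0.56 for N6-N8 at the transition state and a bond order of 1.30 for N6-N9. Around the carbon side the calculation gives a bond order of 1.35 for N8-C5 and a bond order of 1.48 for C7-C5.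

B: How far along is the breaking bond?

A: By the calculation, N6-N8 has made 50% of its change in bond order. As for the course of the path, the path runs in one stage. On the position of the saddle point: the blind forecast that the transition state would be late does not hold: this is a central transition state.

B: Now the energies. What is the convention?

A: It is this: unless something else is named, an energy here is an electronic energy at ωB97M-V/def2-TZVP on geometries from B3LYP-D3(BJ)/def2-SVP in the gas phase, and a barrier is counted from the minimum at the reactant end of the path. Between the two ends the calculation gives a reaction energy in electronic energy between the minima at the two ends of the path at ωB97M-V/def2-TZVP//B3LYP-D3(BJ)/def2-SVP in the gas phase that comes to 0.6 kcal/mol.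

B: And the climb?

A: The calculation gives a barrier of 29.6 kcal/mol in electronic energy above the minimum at the reactant end of the path at ωB97M-V/def2-TZVP//B3LYP-D3(BJ)/def2-SVP in the gas phase. On the barrier: the blind forecast of 32.0 kcal/mol for the barrier in electronic energy above the minimum at the reactant end of the path at ωB97M-V/def2-TZVP//B3LYP-D3(BJ)/def2-SVP in the gas phase was 2.4 kcal/mol too high.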